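`F[C:2]([CH:9]=[CH2:3])=[CH2:5].CC[CH:6]=[S:8]`

C3-C6 and C5-S8 are the two bonds you have to make in `F[C:2]([CH:9]=[CH2:3])=[CH2:5].CC[CH:6]=[S:8]>>CC[C@@H:6]1[CH2:3][CH:9]=[C:2](F)[CH2:5][S:8]1`. The step drawn here, read from left to right, is a hetero-Diels-Alder reaction of a diene with a thiocarbonyl compound. Now read the drawing with me. C3-C9 drops to a single bond, C2-C5 drops to a single bond, C6-S8 drops to a single bond, and C9-C2 rises to a double bond. What do you get? The ring of `CC[C@@H:6]1[CH2:3][CH:9]=[C:2](F)[CH2:5][S:8]1` has six atoms, S8, C5, C2, C9, C3 and C6, with the fluorine on C2 and the ethyl group on C6. The transition state is exo.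

So how high is the barrier of this one saddle point? Is that one number, or several? What happens to it when you change the kind of energy, and what happens when you change the level?

You need a convention before any number, and here the level is ωB97M-V/def2-TZVP//B3LYP-D3(BJ)/def2-SVP in the gas phase, the energies are given in electronic energy and a barrier is counted from the separated molecules, unless something else is named. For this saddle point you get a 12.3 kcal/mol barrier above the separated molecules, in electronic energy at ωB97M-V/def2-TZVP//B3LYP-D3(BJ)/def2-SVP in the gas phase.

Start from that bare electronic energy and take the kinds in turn. What does zero-point energy make of it? You get a 13.8 kcal/mol barrier above the separated molecules, in electronic energy with zero-point energy at ωB97M-V/def2-TZVP//B3LYP-D3(BJ)/def2-SVP in the gas phase. And enthalpy? Here the calculation places a 13.0 kcal/mol barrier above the separated molecules, in enthalpy at ωB97M-V/def2-TZVP//B3LYP-D3(BJ)/def2-SVP in the gas phase. Beside the bare value, the barrier, counted from the separated molecules, moves by 0.7 kcal/mol when enthalpy takes the place of electronic energy at B3LYP-D3(BJ)/def2-SVP in the gas phase: the two values count as about the same. Free energy is the next stop, and you read a 26.8 kcal/mol barrier above the separated molecules, in free energy (harmonic, 1 atm) at ωB97M-V/def2-TZVP//B3LYP-D3(BJ)/def2-SVP in the gas phase. How does that stand against the electronic value? The barrier, counted from the separated molecules, rises by 14.5 kcal/mol when free energy (harmonic, 1 atm) takes the place of electronic energy at B3LYP-D3(BJ)/def2-SVP in the gas phase.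

What is meant by low modes after Grimme? Each vibration receives an entropy between that of a harmonic oscillator and that of a free rotor, the softer the vibration the closer to the rotor, while zero-point energy and enthalpy stay harmonic. With that treatment you find a 27.1 kcal/mol barrier above the separated molecules, in free energy (low modes after Grimme, 1 atm) at ωB97M-V/def2-TZVP//B3LYP-D3(BJ)/def2-SVP in the gas phase. Last comes the standard state. The harmonic treatment then gives a 24.9 kcal/mol barrier above the separated molecules, in free energy (harmonic, 1 M) at ωB97M-V/def2-TZVP//B3LYP-D3(BJ)/def2-SVP in the gas phase. The low-mode treatment gives a 25.2 kcal/mol barrier above the separated molecules, in free energy (low modes after Grimme, 1 M) at ωB97M-V/def2-TZVP//B3LYP-D3(BJ)/def2-SVP in the gas phase.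

Now keep the geometries and change the level. One set of structures, the saddle point and the minima on both sides as optimised at B3LYP-D3(BJ)/def2-SVP, gives a barrier in electronic energy above the separated molecules in the gas phase of 6.0 kcal/mol at B3LYP-D3(BJ)/def2-SVP, 8.6 kcal/mol at B3LYP-D3(BJ)/def2-TZVP, 9.9 kcal/mol at M06-2X/6-311+G(d,p), 6.3 kcal/mol at PBE0-D3(BJ)/def2-TZVP and 12.3 kcal/mol at ωB97M-V/def2-TZVP. How far does each one move from the geometry's own level? With B3LYP-D3(BJ)/def2-SVP as the reference, B3LYP-D3(BJ)/def2-TZVP//B3LYP-D3(BJ)/def2-SVP gives a barrier, counted from the separated molecules, that is 2.6 kcal/mol higher, in electronic energy in the gas phase. Next, with B3LYP-D3(BJ)/def2-SVP as the reference, M06-2X/6-311+G(d,p)//B3LYP-D3(BJ)/def2-SVP gives a barrier, counted from the separated molecules, that is 3.9 kcal/mol higher, in electronic energy in the gas phase. And for the last one, with B3LYP-D3(BJ)/def2-SVP as the reference, PBE0-D3(BJ)/def2-TZVP//B3LYP-D3(BJ)/def2-SVP moves the barrier, counted from the separated molecules, by no more than 0.3 kcal/mol, in electronic energy in the gas phase: the two values count as about the same.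

Where does the step lead? The path shows a -40.2 kcal/mol reaction energy between the minima at the two ends of the path, in electronic energy at B3LYP-D3(BJ)/def2-SVP in the gas phase. The step carries a -43.9 kcal/mol reaction energy between the minima at the two ends of the path, in electronic energy at ωB97M-V/def2-TZVP//B3LYP-D3(BJ)/def2-SVP in the gas phase.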